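In `[cH:3]1[cH:6][n:7][n:1][cH:4][n:10]1.C[C:11](C)=[CH:5]C=O>>C[C:11]1(C)[C@@H:6]2[CH:3]=[N:10][C@@H:4]([N:1]=[N:7]2)[C@H:5]1C=O`, the reacting atoms of the ring are C6 and C4, and each carries one hydrogen. C6 has C3 and N7 as neighbours; C4 sits between the two nitrogens N1 and N10. As drawn, from left to right, this step is a Diels-Alder reaction of an azine with an alkene.

The azine, `[cH:3]1[cH:6][n:7][n:1][cH:4][n:10]1`, is a six-membered ring of three carbons and three nitrogens, with N7 and N1 bonded to each other. The alkene, `C[C:11](C)=[CH:5]C=O`, is an unsaturated aldehyde: C11 carries two methyl groups, and C5 carries one hydrogen and the aldehyde group. The product, `C[C:11]1(C)[C@@H:6]2[CH:3]=[N:10][C@@H:4]([N:1]=[N:7]2)[C@H:5]1C=O`, is one bridged molecule with C6 and C4 as bridgeheads. Three bridges of two atoms each run between them: C3 and N10, N7 and N1, C11 and C5. On the product side C6-C11 and C4-C5 are new bonds, and C11 has C6, C5 and its two methyl groups around it. No pair of bonded atoms comes apart. C11-C5 drops to a single bond. N7-N1 rises to a double bond, and C3-N10 rises to a double bond. C3-C6, C6-N7, N1-C4 and C4-N10 are single bonds in the product. C6, C4 and C5 are drawn as stereocentres, each with one hydrogen.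

Reaction energies are differences between the separate, relaxed molecules of the two sides; the comparison is of electronic energies in the gas phase; one set of geometries, optimised at B3LYP-D3(BJ)/def2-SVP, serves both levels. The reaction energy of this step is -9.9 kcal/mol at M06-2X/def2-TZVP, -12.8 kcal/mol at ωB97M-V/def2-TZVP, a shift of -2.9 kcal/mol. Over 586 counted steps of this class, the same change of level shifts the reaction energy by -3.1 kcal/mol in the median, by -3.7 kcal/mol to -2.6 kcal/mol in eight of ten; this step is among those counted and lies inside that span. Given a further step of the class, take 3.1 kcal/mol off its reaction energy at M06-2X/def2-TZVP to estimate the one at ωB97M-V/def2-TZVP; the margin is 0.6 kcal/mol, as far as that span reaches from the median; such a margin covers the move from one level to the other and says nothing of the error left at the second. Applied to this step, the rule turns -9.9 kcal/mol into -13.0 kcal/mol (less 3.1 kcal/mol), against -12.8 kcal/mol at ωB97M-V/def2-TZVP, 0.2 kcal/mol away, inside the margin.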